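The forecaster thought first of the two substituents, the acetyl group and the benzyl-type group. The reaction in question is `CC(=O)[CH:1]=[N+:4]=[N-:2].Cc1ccc(C[C:9]#[CH:7])cc1>>CC(=O)[C@H:1]1[N:4]=[N:2][C:9](Cc2ccc(C)cc2)=[CH:7]1`. The step drawn here, read from left to right, is a 1,3-dipolar cycloaddition of a diazo compound to an alkyne. Partner A is `CC(=O)[CH:1]=[N+:4]=[N-:2]`, which bears C1, N2 and N4, and partner B is `[CH:7]#[C:9]Cc1ccc(C)cc1`, which bears C7 and C9.

The drawing settles a few things. C1 carries the acetyl group, C9 carries the benzyl-type group, and C7 carries a hydrogen. Two bonds form, C1-C7 and N2-C9. The drawn product has a ring of five atoms: C1, N4, N2, C9 and C7.

What has to be known before any length can be named? The forecaster reasoned that the acetyl group would pull electron density out of C1. It argued that the substituents would make the two new bonds differ. It reasoned that C7 was the bare terminal carbon, with the alkyne pi density most available there. The forecaster judged C9 to be the more substituted and more shielded carbon. C1-C7 was expected to be the shorter bond at the transition state, and N2-C9 was expected to be clearly the longer one.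

How high should the barrier be? The forecaster reasoned that the alkyne had no withdrawing or donating group to pair with the diazo unit. It concluded that the frontier orbital match would be mediocre. The barrier should then lie above that of activated partners and below that of very electron-rich ones. The forecaster thought that weak contacts of the complex would be lost on the way up, and that this loss would add to the barrier.

Where on the path should the saddle point sit? The forecaster pictured both forming bonds still long compared with their final lengths. It expected the alkyne to be only slightly bent and the diazo unit to be scarcely pyramidalized. The forecaster concluded that the transition state would be early.

Now to the calculation. Does anything interrupt the way from one end of the path to the other? The path runs in one stage. Two distances are needed for each forming bond. For C1-C7 the path ends at a C1-C7 distance of 1.49 Å at the product end of the path and passes through a C1-C7 distance of 2.20 Å at the transition state. The forecast of 2.22 Å for C1-C7 is 0.02 Å longer than the calculated value and counts as a hit. For N2-C9 the path ends at an N2-C9 distance of 1.43 Å at the product end of the path and passes through an N2-C9 distance of 2.26 Å at the transition state. The forecast of 2.52 Å for N2-C9 is 0.26 Å longer than the calculated value.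

A distance leaves open how much of a bond exists, and that question needs definitions: charges are IAO charges and bond orders are Wiberg bond orders in the IAO basis, at B3LYP-D3(BJ)/def2-SVP. The bond order of C1-C7 at the transition state, 0.32, and that of N2-C9, 0.28, are about the same. What of the bonds on the other side of the ledger, those whose order falls along the path? The saddle point carries a bond order of 1.26 for C1-N4 at the transition state, a bond order of 2.52 for C7-C9 and a bond order of 2.27 for N4-N2. How far has each new bond travelled? C1-C7 has covered 31% of the way to its product bond order, and N2-C9 has covered 25% of the way to its product bond order. And the pair as a whole? The two forming bonds have made 28% of their change in bond order on average, and the step has a synchronicity of 0.90 at the transition state. Turning to where the saddle point stands on the path, the blind forecast that the transition state would be early holds: this is an early transition state.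

Has charge crossed between the two molecules by this point? Partner A has given up 0.04 e of charge at the transition state, and partner B has taken up 0.04 e of charge at the transition state.

The remaining questions concern energy, and they need a convention: the level is ωB97M-V/def2-TZVP//B3LYP-D3(BJ)/def2-SVP in the gas phase, the energies are given in electronic energy and a barrier is counted from the complex of the two partners, unless something else is named. Which orbitals stand where? Partner A offers the HOMO of partner A at -6.9 eV at B3LYP-D3(BJ)/def2-SVP and the LUMO of partner A at -2.2 eV at B3LYP-D3(BJ)/def2-SVP. Partner B offers the HOMO of partner B at -6.5 eV at B3LYP-D3(BJ)/def2-SVP and the LUMO of partner B at -0.3 eV at B3LYP-D3(BJ)/def2-SVP. Which pairing lies closer? The gap from the HOMO of partner B to the LUMO of partner A at B3LYP-D3(BJ)/def2-SVP, 4.4 eV, is smaller than the gap from the HOMO of partner A to the LUMO of partner B at B3LYP-D3(BJ)/def2-SVP, 6.6 eV.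

What separates the two ends of the path? The calculation gives a reaction energy of -43.9 kcal/mol at ωB97M-V/def2-TZVP//B3LYP-D3(BJ)/def2-SVP in the gas phase, in electronic energy, between the minima at the two ends of the path. And the climb itself? The step needs a 23.9 kcal/mol barrier at ωB97M-V/def2-TZVP//B3LYP-D3(BJ)/def2-SVP in the gas phase, in electronic energy, above the complex of the two partners. The blind forecast of 18.5 kcal/mol for the barrier in electronic energy above the complex of the two partners at ωB97M-V/def2-TZVP//B3LYP-D3(BJ)/def2-SVP in the gas phase lies 5.4 kcal/mol under the calculated value.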